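`CC(C)(C)[CH:9]=[N+:7]=[N-:5].C[C:8]#[C:3]Br>>CC(C)(C)[C@@H:9]1[N:7]=[N:5][C:3](Br)=[C:8]1C`

`COC(=O)[CH:9]=[N+:7]=[N-:5].C[C:8]#[C:3]Br>>COC(=O)[C@@H:9]1[N:7]=[N:5][C:3](Br)=[C:8]1C`

Read from left to right, both reactions drawn here are of one class: each is a 1,3-dipolar cycloaddition of a diazo compound to an alkyne.

One group is the whole change: the tert-butyl member has a tert-butyl group on C9, the methoxycarbonyl member a methoxycarbonyl group, an ester, on that same atom. The rest of both drawings is identical. C9 is the diazo carbon, holding one hydrogen plus the varied group, double-bonded to N7, which carries the positive formal charge; terminal N5 carries the negative one. The partner in each member is the same bromoalkyne: C8 bears a methyl group, C3 bears bromine, and a triple bond joins C8 and C3. In both reactions two bonds form, C9-C8 and N5-C3, and no bond breaks as drawn. C9-N7 drops to a single bond and C8-C3 drops to a double bond. The varied group sits directly on C9, an atom that gains a bond, with its own atoms outside the ring being closed. Products: each is a ring of five atoms, C9, N7, N5, C3 and C8, with double bonds between N7 and N5 and between C3 and C8, no formal charges, bromine still on C3, methyl on C8, and C9 drawn as a stereocentre bearing hydrogen and the varied group.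

For either member a barrier is the height above the separated molecules; the numbers compared are barriers at B3LYP-D3(BJ)/def2-SVP in the gas phase; a gap is called only where it is larger than 1.0 kcal/mol; each structure is optimised at B3LYP-D3(BJ)/def2-SVP, and the harmonic frequencies are computed on it at the same level; 298.15 K and 1 atm, ideal gas, are the conditions of the free energies; at the saddle point the two molecules move as one: of two molecules' translation and rotation only one molecule's is left, and the free energy counts that loss where the electronic energy does not.

The barriers in electronic energy are 13.5 kcal/mol for the tert-butyl member and 16.6 kcal/mol for the methoxycarbonyl member; between the two lies a gap of 3.1 kcal/mol, the tert-butyl member being the lower.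

In free energy, the tert-butyl member has a barrier of 26.8 kcal/mol and the methoxycarbonyl member one of 28.8 kcal/mol, a gap of 2.0 kcal/mol with the tert-butyl member as the lower.

The barriers move by +13.3 kcal/mol for the tert-butyl member and by +12.2 kcal/mol for the methoxycarbonyl member between electronic energy and free energy; taken as the methoxycarbonyl member's barrier less the tert-butyl member's, the gap is +3.1 kcal/mol in electronic energy and +2.0 kcal/mol in free energy, a move of 1.1 kcal/mol.

For the 327 pairs counted in this class, which 313 reactions make up, the sizes of the moves have these medians: 12.8 kcal/mol for a barrier, 0.6 kcal/mol for a gap; for eight of ten gaps the move is 1.1 kcal/mol or less; where the gap is called in electronic energy, in 226 pairs, the order holds in free energy in 196, turns in none and is too close to call in 30; this pair is among those counted.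

If a further pair of this class is in question, what the gap is in electronic energy serves as the estimate in free energy, and eight of ten stay within 1.1 kcal/mol of that; a barrier by itself moves by 12.8 kcal/mol in the median, at least twice as far as a gap (0.6 kcal/mol); the 1.1 kcal/mol comes from the spread of the gaps' moves and says nothing of the error of the harmonic treatment.

With 1.1 kcal/mol, the move of this pair's gap lies within the allowance of 1.1 kcal/mol; and the order stands: the lower barrier is the tert-butyl member's in electronic energy and in free energy.

How often such an estimate holds was counted on some computed cases of the class; for further cases it may hold less often.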